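How high is the barrier of the step `c1cc(cc2c(Br)c(oc21)-c1c(-c2nn[nH]n2)cccc1)Cn1c([c:3](nc1CCCC)[Cl:7])C(=O)N.C[NH:2]C>>c1cc(c(-c2nn[nH]n2)cc1)-c1oc2ccc(cc2c1Br)Cn1c(C(N)=O)[c:3]([NH+:2](C)C)nc1CCCC.[Cl-:7]`, and how long are C3-N2 and C3-Cl7 at the saddle?

The forecaster thought at once that in the gas phase the separation of a positive ammonium nitrogen from a departing chloride should be expensive. The forecaster argued that the imidazole ring should be a poor acceptor. Some help was expected from the pyridine-like ring nitrogen bonded to C3 and from the neighbouring carboxamide group, which could take up some negative charge. Contacts of the amide hydrogens and of the hydrogen on N2 with the leaving chloride were also expected to lower the barrier somewhat. The forecaster concluded that the charge separation and the disturbed ring should still set the height of the barrier. The forecaster pictured a late transition state. It reasoned that the weakly activated ring would need chloride substantially expelled for the charge to find a home. C3-Cl7 should therefore be clearly stretched. The forecaster expected C3-N2 to be longer than a normal single bond, since the polar structure should need the nitrogen close to push out the chloride.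

In kind, the step is an attack of a neutral amine at a heteroaryl carbon that carries chlorine. In the substrate, C3 is a ring carbon bonded to Cl7, to a ring nitrogen and to the ring carbon that bears the carboxamide group. In the product, C3-N2 forms, C3-Cl7 breaks, and N2 bears a positive charge, two methyl groups and one hydrogen.

Values are gas-phase free energy (low modes after Grimme, 1 atm and 298 K), counted from the partners' complex. Both geometries and energies were computed with a neural network potential named OrbMol v2. GFN2-xTB gave both the charges and the Wiberg bond orders.

The two sides of the step are separated by a reaction energy of -16.1 kcal/mol from the first minimum to the last, where the products stay together as an ion pair. For the climb, the calculation returns a barrier of 30.9 kcal/mol. The blind guess of 40.0 kcal/mol for the barrier was 9.1 kcal/mol too high. The barrier counts from one arrangement and conformer of the partners, and a lower one is not ruled out.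

The saddle point itself shows a C3-N2 separation of 1.82 Å at the saddle point. The forecast of 1.70 Å for C3-N2 proved 0.12 Å too short. Beside that length stand a C3-N2 bond order of 0.47 and C3-N2 measuring 1.45 Å at the product end.

The bond to chlorine comes next, with a C3-Cl7 separation of 1.72 Å at the reactant end of the path. The optimised saddle point has a C3-Cl7 bond order of 0.81 at the saddle point. The same structure has a C3-Cl7 length of 1.88 Å in the transition state. The forecast of 2.30 Å for C3-Cl7 lay 0.42 Å too long. The potential imitates ωB97M-V with def2-TZVPD. A shift fitted to DFT on steps of this kind lowered the energy of the saddle point by three tenths of a kcal/mol.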